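Look with me at the groups on and next to the reacting atoms in this drawing: `CO[C:5]([O:3][CH2:1][C:6](c1cccnc1)=[CH2:9])=[S:2]>>CO[C:5](=[O:3])[S:2][CH2:9][C:6](c1cccnc1)=[CH2:1]`. The step drawn here, read from left to right, is a [3,3] rearrangement of an O-allylic thiono compound to the S-allylic thiolo compound, drawn as one step. What do you see on the left? C5 carries a methoxy group, a double bond to S2 and a single bond to O3. From O3 the chain runs through the methylene carbon C1 to C6, and C6 bears a pyridine ring and a double bond to the methylene carbon C9. Which atoms do the work on the right? There S2 links C5 to the allylic chain, and O3 is the carbonyl oxygen on C5, with C9 as the methylene carbon bonded to sulfur and C1 as the methylene end of the alkene. Which bonds are new, and which are gone? S2-C9 forms and O3-C1 breaks. On the carbon that bears the methoxy group, C5-O3 rises to a double bond and S2-C5 drops to a single bond. On the carbon that bears the pyridine ring, C1-C6 rises to a double bond and C6-C9 drops to a single bond. The comparison is of electronic energies in the gas phase; both levels are run on one set of geometries, from B3LYP-D3(BJ)/def2-SVP; by reaction energy is meant the difference between the reactant and the product, each at its lowest located minimum. From B3LYP-D3(BJ)/def2-SVP to ωB97M-V/def2-TZVP this step's reaction energy goes from -14.6 kcal/mol to -16.4 kcal/mol; that is a shift of -1.8 kcal/mol. Over 344 counted steps of this class, the same change of level shifts the reaction energy by -1.3 kcal/mol in the median, by -1.9 kcal/mol to -0.8 kcal/mol in eight of ten; among those counted, this step lies inside that span. Given a further step of the class, take 1.3 kcal/mol off its reaction energy at B3LYP-D3(BJ)/def2-SVP to estimate the one at ωB97M-V/def2-TZVP, with a margin of 0.6 kcal/mol (how far the span above reaches from its median); what the margin covers is the shift's spread among the counted steps, not the error of either level. For this step the rule yields -14.6 kcal/mol less 1.3 kcal/mol, that is -15.9 kcal/mol; the value computed at ωB97M-V/def2-TZVP is -16.4 kcal/mol; the difference, 0.5 kcal/mol, is inside the margin.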